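What sits on the atoms that react? In `C[C:5]1(C)[CH2:8][O:7][CH:6]1O>>C[C:5](C)=[CH:6]O.[O:7]=[CH2:8]`, C5 carries two methyl groups, C6 carries a hydroxyl group and one hydrogen, and C8 is a methylene unit with two hydrogens, while O7 carries no group of its own.

A carbon-carbon bond breaks, a carbon-oxygen bond breaks, a carbon-carbon single bond becomes a double bond and a carbon-oxygen single bond becomes a double bond: this step and the other members of its class, steps that start from one molecule, taken from two public data sets and computed anew, share this pattern of bonds.

The sorting looks at the changing bonds and at which of them share an atom, at nothing beyond in the molecule; the members hold up to 9 non-hydrogen atoms.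

What is the reactant? The molecule `C[C:5]1(C)[CH2:8][O:7][CH:6]1O` is an oxetane, a saturated ring of four atoms that runs from C5 to C8, on to O7, on to C6 and back to C5. C6 is bonded to two oxygen atoms, the ring oxygen O7 and the oxygen of the hydroxyl group.

Which bonds are lost? C5-C8 breaks and C6-O7 breaks, two bonds of the ring that share no atom, so the ring comes apart into two molecules. At the saddle point the reacting atoms form a ring of four atoms.

What is new in the products? C5-C6 rises to a double bond in `C[C:5](C)=[CH:6]O`, an enol in which C5 bears two methyl groups and C6 bears the hydroxyl group and one hydrogen. C8-O7 rises to a double bond in `[CH2:8]=[O:7]`, formaldehyde, with O7 as its carbonyl oxygen.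

Both barriers are electronic energies in the gas phase, counted from the minimum at the reactant end of the path, on geometries from B3LYP-D3(BJ)/def2-SVP.

This step's barrier is 57.5 kcal/mol at B3LYP-D3(BJ)/def2-SVP and 60.0 kcal/mol at ωB97M-V/def2-TZVP: it moves by +2.5 kcal/mol.

Its class, 99 steps computed alike, has a median of +3.8 kcal/mol for that change, with eight of ten from +1.7 kcal/mol to +5.4 kcal/mol: this step lies inside that span.

In eight of ten or more of these steps the class's median, added to the barrier at B3LYP-D3(BJ)/def2-SVP, gave the barrier at ωB97M-V/def2-TZVP to within 2.1 kcal/mol: on a next step of the class computed alike allow for that much.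

This step's own barriers, 57.5 kcal/mol at B3LYP-D3(BJ)/def2-SVP and 60.0 kcal/mol at ωB97M-V/def2-TZVP, differ by 2.5 kcal/mol; once the median is added the distance is 1.3 kcal/mol (the sum: 61.3 kcal/mol): within the allowance.

This step is itself among the 99 steps counted.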